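Start with what sits around the reacting atoms in `[CH2:5]=[CH:6][CH2:3][S@:9](=[O:8])c1ccc(C#N)cc1`. The sulfur S9 carries three groups: the oxygen O8, an allyl chain, and a benzene ring with a cyano group straight across the ring from the sulfur. The chain is bonded to sulfur through its methylene carbon C3. C6 is the middle carbon, and C5 is the unsubstituted alkene end.

Labelled, the step is `N#Cc1ccc([S@:9]([CH2:3][CH:6]=[CH2:5])=[O:8])cc1>>N#Cc1ccc([S:9][O:8][CH2:5][CH:6]=[CH2:3])cc1`.

The step drawn here, read from left to right, is a [2,3]-sigmatropic rearrangement of an allylic sulfoxide or selenoxide (the Mislow-Evans type).

Comparing the two sides, the new bond C5-O8 forms and C3-S9 breaks. S9-O8 drops to a single bond, C5-C6 drops to a single bond, and C6-C3 rises to a double bond. At the transition state the reacting atoms form a ring of five atoms: S9, O8, C5, C6 and C3.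

The forecaster reasoned that the cyano group would draw electron density away from sulfur and leave O8 a weaker nucleophile toward C5. It expected this to raise the barrier slightly. The forecaster expected the sulfoxide to be the more stable side. The forecaster mistook the sulfur-carbon bond that breaks, which in an allylic sulfoxide is weak, for a strong one, and reasoned that this bond and the strong sulfur-oxygen bond of the sulfoxide would be given up for an ordinary carbon-oxygen bond and a weaker sulfur-oxygen bond. On that reasoning, the product should lie uphill of the sulfoxide.

How high is the pass between the two sides? Unless something else is named, an energy here is an electronic energy at ωB97M-V/def2-TZVP on geometries from B3LYP-D3(BJ)/def2-SVP in the gas phase, and a barrier is counted from the reactant at its lowest located minimum. The saddle point stands at a 23.0 kcal/mol barrier in electronic energy above the reactant at its lowest located minimum at ωB97M-V/def2-TZVP//B3LYP-D3(BJ)/def2-SVP in the gas phase. The blind forecast of 22.0 kcal/mol for the barrier in electronic energy above the reactant at its lowest located minimum at ωB97M-V/def2-TZVP//B3LYP-D3(BJ)/def2-SVP in the gas phase came out 1.0 kcal/mol too low, which counts as a hit.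

Anyone choosing a method for a job like this will want to see what the choice does to that number. Keep every geometry as it is and swap only the method. Across the five methods, the barrier in electronic energy above the reactant at its lowest located minimum in the gas phase, always with the saddle point and the minima on both sides as optimised at B3LYP-D3(BJ)/def2-SVP, comes to 10.7 kcal/mol at B3LYP-D3(BJ)/def2-SVP, 22.0 kcal/mol at M06-2X/def2-TZVP, 14.0 kcal/mol at PBE0-D3(BJ)/def2-SVP, 18.9 kcal/mol at ωB97X-D/6-311+G(d,p) and 23.0 kcal/mol at ωB97M-V/def2-TZVP. Each swap can be measured against the method that supplied the geometries. On the first swap, in electronic energy in the gas phase, the change from B3LYP-D3(BJ)/def2-SVP to M06-2X/def2-TZVP//B3LYP-D3(BJ)/def2-SVP raises the barrier, counted from the reactant at its lowest located minimum, by 11.3 kcal/mol. On the second, in electronic energy in the gas phase, the change from B3LYP-D3(BJ)/def2-SVP to PBE0-D3(BJ)/def2-SVP//B3LYP-D3(BJ)/def2-SVP raises the barrier, counted from the reactant at its lowest located minimum, by 3.3 kcal/mol. On the third, in electronic energy in the gas phase, the change from B3LYP-D3(BJ)/def2-SVP to ωB97X-D/6-311+G(d,p)//B3LYP-D3(BJ)/def2-SVP raises the barrier, counted from the reactant at its lowest located minimum, by 8.2 kcal/mol.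

Where does the step lead? The path ends with a -1.1 kcal/mol reaction energy in electronic energy between the minima at the two ends of the path at ωB97M-V/def2-TZVP//B3LYP-D3(BJ)/def2-SVP in the gas phase. The same path carries a -11.1 kcal/mol reaction energy in electronic energy between the minima at the two ends of the path at B3LYP-D3(BJ)/def2-SVP in the gas phase. The two sides show a -1.1 kcal/mol reaction energy in electronic energy between the separate, relaxed molecules of the two sides at ωB97M-V/def2-TZVP//B3LYP-D3(BJ)/def2-SVP in the gas phase. The blind forecast of 6.0 kcal/mol for the reaction energy in electronic energy between the separate, relaxed molecules of the two sides at ωB97M-V/def2-TZVP//B3LYP-D3(BJ)/def2-SVP in the gas phase came out 7.1 kcal/mol too high. In solution an allylic sulfoxide is as a rule more stable than its sulfenate, so that rearrangement usually runs slightly uphill.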